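`C[C:5]#[N+:6][C-:1](c1ccc([N+](=O)[O-])cc1)[CH:4]=[CH2:8]`

C5-C8, C1-C4, C5-N6 and C4-C8 are the four bonds to track in `C[C:5]#[N+:6][C-:1](c1ccc([N+](=O)[O-])cc1)[CH:4]=[CH2:8]>>C[C:5]1=[N:6][C:1](c2ccc([N+](=O)[O-])cc2)=[CH:4][CH2:8]1`. As drawn, from left to right, this step is a 1,5-electrocyclisation of a C-vinyl nitrile ylide.

Start with the new connection: C5-C8 forms, and it is the one bond of the step with no counterpart in the reactant. In the reactant, C5 is the nitrile carbon, joined to a methyl group and to N6. C8 is the methylene end of the vinyl group, joined to C4 and carrying two hydrogens.

The other three bonds stay in place and change order. C5-N6 is drawn as a triple bond on the left and as a double bond on the right. C1-C4 is a single bond in the reactant and rises to a double bond. C4-C8 is a double bond in the reactant and drops to a single bond. Nothing is drawn as breaking: no atom leaves, no hydrogen moves, and reactant and product are isomers. N6 keeps its two neighbours, C5 and C1.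

Formal charges next. The reactant has a plus on N6 and a minus on C1, and the product has neither of them. The nitro group keeps its own pair of drawn charges on both sides.

Now the groups at the reacting atoms. C1 carries a phenyl ring with a nitro group para to the point of attachment, and it keeps that ring through the step, ending up doubly bonded to C4. C5 keeps its methyl group and ends up as the carbon of the C5-N6 double bond, now also joined to C8. C4 bears one hydrogen and no other group, and C8 keeps its two hydrogens. N6 carries no substituent of its own.

Reading round the product, the atoms run C5, N6, C1, C4, C8 and back to C5. The product is a five-membered ring holding one nitrogen and two double bonds, with the nitrophenyl group and the methyl group as its two substituents.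

At B3LYP-D3(BJ)/def2-SVP in the gas phase: electronic energies, counted from the minimum at the reactant end of the path; a bond's progress is the share made of its change in Wiberg bond order between the path's two ends. This step's barrier is 11.7 kcal/mol and its reaction energy -42.1 kcal/mol. At the saddle point C5-C8 measures 2.41 Å (bond order 0.30). 25%: so far the forming bond has come at the saddle point; over 66 steps of the class, computed alike, the median is 25%, and the middle eight tenths run from 24% to 25%: this step lies at the upper edge of that span, within a point of its end. Cut in two at their median reaction energy, -42.9 kcal/mol, these steps stand so: the more downhill half has its saddle points at a median of 24%, the other half at 25%: within a point of each other: in this class the two halves do not part; this step is of the less downhill half. Its class beside two others computed alike, in the order of their median reaction energies; each gives that median and the median of how far the bonds have come at the saddle points: this step's class, 66 steps: -42.9 kcal/mol, 25%; a ring closure of an N-acyl nitrile imine to a 1,3,4-oxadiazole, 97 steps: -31.8 kcal/mol, 16%; a 1,2-shift of silicon from carbon to oxygen in an acylsilane, 50 steps: +32.5 kcal/mol, 56%. A next step of this step's class has one point to allow for around the class's median: eight of ten or more of its steps keep within that. On the same geometries the more reliable ωB97M-V/def2-TZVP gives this step a reaction energy of -52.0 kcal/mol. At ωB97M-V/def2-TZVP the median reaction energy for this step's class would be about -51 kcal/mol in place of -42.9 kcal/mol. At ωB97M-V/def2-TZVP the median reaction energy for the ring closure of an N-acyl nitrile imine to a 1,3,4-oxadiazole would be about -41 kcal/mol in place of -31.8 kcal/mol.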